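Which groups sit on the reacting atoms can be read off the reaction as drawn: `C/[N+:1]([O-:4])=[CH:8]/c1cccc(C(F)(F)F)c1.FC(F)[C:3]#[CH:9]>>C[N:1]1[O:4][C:3](C(F)F)=[CH:9][C@@H:8]1c1cccc(C(F)(F)F)c1`. In the left-hand molecule, N1 carries a methyl group and O4, with the positive formal charge on N1 and the negative one on O4. C8, doubly bonded to N1, carries one hydrogen and a phenyl ring with a trifluoromethyl group in a meta position. In the second molecule, C3 carries a difluoromethyl group, and C9, at the other end of the triple bond, carries one hydrogen.

Which bonds must change to reach the product? C8-C9 forms, and O4-C3 forms. C8-N1 drops to a single bond. In the product, C9-C3 is a double bond, and N1, O4, C3, C9 and C8 stand in one ring, with the difluoromethyl group still on C3 and the substituted phenyl ring still on C8. The step drawn here, read from left to right, is a 1,3-dipolar cycloaddition of a nitrone to an alkyne.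

Where do the structures behind the energies come from? The saddle point and the minima on both sides were optimised at B3LYP-D3(BJ)/def2-SVP, in the gas phase. At the saddle point the reacting atoms form a ring of five atoms. Every other level here is a single point on those structures.

What does a change of level do to the barrier of this step? From here on, unless the sentence names something else, read every energy as electronic energy at B3LYP-D3(BJ)/def2-SVP in the gas phase and every barrier as measured from the separated molecules. Two further levels are at hand, ωB97X-D/6-311+G(d,p) and then ωB97X-D/def2-TZVP: one functional, two basis sets. Set against B3LYP-D3(BJ)/def2-SVP, ωB97X-D/6-311+G(d,p)//B3LYP-D3(BJ)/def2-SVP raises the barrier, counted from the separated molecules, by 5.0 kcal/mol; both barriers are in electronic energy in the gas phase. For the second basis set, set against B3LYP-D3(BJ)/def2-SVP, ωB97X-D/def2-TZVP//B3LYP-D3(BJ)/def2-SVP raises the barrier, counted from the separated molecules, by 6.9 kcal/mol; both barriers are in electronic energy in the gas phase.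

How high is the barrier itself at each of the three levels? Level after level on the same structures (the saddle point and the minima on both sides, from B3LYP-D3(BJ)/def2-SVP), the barrier in electronic energy above the separated molecules in the gas phase reads 7.9 kcal/mol at B3LYP-D3(BJ)/def2-SVP, 12.9 kcal/mol at ωB97X-D/6-311+G(d,p) and 14.8 kcal/mol at ωB97X-D/def2-TZVP.

What of the two ends of the step, the separate reactants and the ring product? Now the reaction energies, in the same order of levels. For closing the ring from the two molecules, the calculation gives a -47.1 kcal/mol reaction energy at B3LYP-D3(BJ)/def2-SVP in the gas phase, in electronic energy, between the separate, relaxed molecules of the two sides. Next in line stands a -47.6 kcal/mol reaction energy at ωB97X-D/6-311+G(d,p)//B3LYP-D3(BJ)/def2-SVP in the gas phase, in electronic energy, between the separate, relaxed molecules of the two sides. The last of the three is a -46.9 kcal/mol reaction energy at ωB97X-D/def2-TZVP//B3LYP-D3(BJ)/def2-SVP in the gas phase, in electronic energy, between the separate, relaxed molecules of the two sides.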